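A: Start with the ring as drawn. `C[C@@H:7](C(=O)C(F)(F)F)[c:2]1[n:9][o:1][c:6](=O)[o:4]1` has a five-membered ring of C2, N9, O1, C6 and O4, and C6 also carries a carbonyl oxygen outside the ring. C2 holds the side chain through C7. C7 bears a methyl group, a hydrogen and a carbonyl carbon that in turn carries a trifluoromethyl group.

B: What has to change on the way to `C[C@H](N=C=O)C(=O)C(F)(F)F` and `O=C=O`?

A: One bond forms and three break. C7-C2 breaks and C7-N9 forms, so C7 moves from C2 to N9 and takes its three groups with it. N9-O1 breaks and C6-O4 breaks, so C6 leaves with O1 and its carbonyl oxygen as carbon dioxide. C2-O4 rises to a double bond, and so does O1-C6. N9, C2 and O4 remain as the isocyanate group on C7.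

B: How high is the saddle point of this step? And when someone quotes "the barrier", which kind of energy do they mean?

A: Fix the convention here: energies are given in electronic energy at ωB97M-V/def2-TZVP//B3LYP-D3(BJ)/def2-SVP in the gas phase, unless something else is named, and a barrier is counted from the reactant at its lowest located minimum. The calculation gives this saddle point a barrier of 40.7 kcal/mol in electronic energy above the reactant at its lowest located minimum at ωB97M-V/def2-TZVP//B3LYP-D3(BJ)/def2-SVP in the gas phase.

B: That is the bare electronic surface. What does adding the zero-point energy make of it?

A: The same saddle point then carries a barrier of 37.6 kcal/mol in electronic energy with zero-point energy above the reactant at its lowest located minimum at ωB97M-V/def2-TZVP//B3LYP-D3(BJ)/def2-SVP in the gas phase.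

B: And as an enthalpy?

A: Going from electronic energy to enthalpy at B3LYP-D3(BJ)/def2-SVP in the gas phase lowers the barrier, counted from the reactant at its lowest located minimum, by 2.4 kcal/mol, which places the step at a barrier of 38.3 kcal/mol in enthalpy above the reactant at its lowest located minimum at ωB97M-V/def2-TZVP//B3LYP-D3(BJ)/def2-SVP in the gas phase.

B: Now free energy, with the harmonic treatment and a standard pressure.

A: For that kind the saddle point has a barrier of 36.5 kcal/mol in free energy (harmonic, 1 atm) above the reactant at its lowest located minimum at ωB97M-V/def2-TZVP//B3LYP-D3(BJ)/def2-SVP in the gas phase.

B: What happens when the low modes are treated differently?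

A: With the low modes after Grimme, the step carries a barrier of 36.8 kcal/mol in free energy (low modes after Grimme, 1 atm) above the reactant at its lowest located minimum at ωB97M-V/def2-TZVP//B3LYP-D3(BJ)/def2-SVP in the gas phase. Going from electronic energy to free energy (low modes after Grimme, 1 atm) at B3LYP-D3(BJ)/def2-SVP in the gas phase lowers the barrier, counted from the reactant at its lowest located minimum, by 4.0 kcal/mol.

B: That leaves the standard state. What does the term mean for a free energy of a dissolved species?

A: A free energy always refers to a standard state, and for a dissolved species that is a fixed reference concentration, the molar one, at which each species is counted.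

B: What does the harmonic free energy become on that footing?

A: Here the step has a barrier of 36.5 kcal/mol in free energy (harmonic, 1 M) above the reactant at its lowest located minimum at ωB97M-V/def2-TZVP//B3LYP-D3(BJ)/def2-SVP in the gas phase.

B: And with the Grimme treatment of the low modes?

A: On the same footing, that treatment gives a barrier of 36.8 kcal/mol in free energy (low modes after Grimme, 1 M) above the reactant at its lowest located minimum at ωB97M-V/def2-TZVP//B3LYP-D3(BJ)/def2-SVP in the gas phase.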